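`[CH:8]#[N+:6][CH2-:3].C[C:1]1=[CH:9]C1>>C[C@@:1]12C[C@@H:9]1[CH2:3][N:6]=[CH:8]2`

`C[C:8]#[N+:6][CH2-:3].C[C:1]1=[CH:9]C1>>C[C:8]1=[N:6][CH2:3][C@H:9]2C[C@@:1]12C`

Read from left to right, both reactions drawn here are of one class: each is a 1,3-dipolar cycloaddition of a nitrile ylide to an alkene.

The single change between the two structures is the group on C8: the hydrogen member carries a hydrogen there, the methyl member a methyl group. Everything else is drawn alike. In each reaction one partner is the nitrile ylide, a chain of C8, N6 and C3 with its triple bond at the C8 end, a positive charge on N6 and a negative charge on the methylene carbon C3. The other partner, common to both members, is methylcyclopropene, a three-membered carbon ring. Its double bond is C1-C9, with a methyl group on C1 and a hydrogen on C9. Two bonds form, C8-C1 and C3-C9, and none is drawn as breaking; C1-C9 drops to a single bond. The changed group sits directly on a reacting atom: C8 forms the new bond to C1. Each product has a five-membered ring fused to a three-membered ring and holds a carbon-nitrogen double bond. The new ring runs through C1, C8, N6, C3 and C9, and shares C1 and C9 with the old ring.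

Gaps of 1.0 kcal/mol or less are left uncalled; a barrier means, for both members, the height above the separated molecules; one set of geometries, from B3LYP-D3(BJ)/def2-SVP, serves both levels; every barrier below is an electronic energy in the gas phase.

The barriers at M06-2X/def2-TZVP are 5.0 kcal/mol for the hydrogen member and 3.9 kcal/mol for the methyl member: the two lie 1.1 kcal/mol apart, and the methyl member has the lower barrier.

At ωB97M-V/def2-TZVP, the hydrogen member has a barrier of 4.8 kcal/mol and the methyl member one of 3.8 kcal/mol: the two lie 1.0 kcal/mol apart, too close to call.

The change from M06-2X/def2-TZVP to ωB97M-V/def2-TZVP moves the hydrogen member's barrier by -0.2 kcal/mol and the methyl member's by -0.1 kcal/mol; with its sign, as the methyl member's barrier less the hydrogen member's, the gap reads -1.1 kcal/mol and then -1.0 kcal/mol: a move of 0.1 kcal/mol.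

With 72 pairs of 93 reactions of this class counted, 0.3 kcal/mol is the median size of a barrier's move and 0.2 kcal/mol that of a gap's; eight of ten gaps move by 0.4 kcal/mol or less; among the 62 pairs with a called gap at M06-2X/def2-TZVP the order is the same at ωB97M-V/def2-TZVP for 59, the other way round for none and too close to call for 3; this pair is among those counted.

Turning to a further pair of the class, the gap at M06-2X/def2-TZVP stands for the gap at ωB97M-V/def2-TZVP, give or take 0.4 kcal/mol in eight cases of ten; against a gap's 0.2 kcal/mol, a barrier's own median move is 0.3 kcal/mol: more, but not twice as much; these numbers leave aside how near either level comes to the truth.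

For this pair the gap's move is 0.1 kcal/mol: within the 0.4 kcal/mol of eight in ten; the order of the two is called at M06-2X/def2-TZVP and too close to call at ωB97M-V/def2-TZVP.

How often such an estimate holds was counted on some computed cases of the class; for further cases it may hold less often.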